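In `C1CC([N+:5]([BH3-:8])=[CH2:7])C1>>C1CC([N:5]([BH2:8])[CH3:7])C1`, you have to make H8-C7 and break B8-H8. As drawn, from left to right, this step is a hydride shift from boron to carbon in the Lewis adduct of a borane and an imine. The step starts from the Lewis adduct of the borane and the imine, and the B-N bond stays; the saddle point and the path are computed here for that adduct alone, in the gas phase. What sits at the reacting atoms in `[BH3-:8][N+:5](=[CH2:7])C1CCC1`? N5 carries a formal plus charge and B8 a formal minus charge. Besides B8 and C7, N5 holds a carbon of a four-membered carbon ring. C7 is a methylene end, double-bonded to N5, and B8 bears three hydrogens, H8 among them. Where does H8 go? H8 passes from B8 to C7, and C7-N5 drops to a single bond. And what do you get in `[BH2:8][N:5]([CH3:7])C1CCC1`? C7 is a methyl group on N5, B8 bears two hydrogens, and N5 and B8 carry no formal charge. The level is B3LYP-D3(BJ)/def2-SVP throughout, and the kind of energy is electronic; the structures are the gas-phase ones throughout, and a solvent model is laid on them in single-point calculations; the zero of every barrier is the reactant at its lowest located minimum. This step's barrier stands at 30.2 kcal/mol in the gas phase and at 31.9 kcal/mol in a conductor-like polarizable continuum model of toluene: the change of medium shifts the barrier by +1.7 kcal/mol. Across the 108 steps counted in this class, the median shift of the barrier is +1.4 kcal/mol; eight of ten lie between +1.0 kcal/mol and +1.8 kcal/mol; this step, itself counted, lies within that span. When a further step of the class is taken up, the barrier in the gas phase plus 1.4 kcal/mol serves as the estimate of the one in the conductor-like model of toluene; that estimate has a margin of 0.4 kcal/mol, the span's greatest distance from the median; the margin is on the shift alone, not on how true the continuum model is. This step's barrier by the rule is 30.2 kcal/mol plus 1.4 kcal/mol, which is 31.6 kcal/mol; the calculation in the conductor-like model of toluene gives 31.9 kcal/mol, so that 0.3 kcal/mol lies between the two, inside the margin; had nothing been added, 1.7 kcal/mol would lie between the two.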